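The bonds that have to be made and broken in `C/[C:2]([N:1]=[N+:7]=[N-:9])=[N:8]\c1cc(F)cc(F)c1>>C[c:2]1[n:1][n:7][n:9][n:8]1-c1cc(F)cc(F)c1` can be read off the labels. One bond forms, N8-N9, and none is drawn as breaking. The other changes lie in bond order: C2-N1 gains double-bond character, N8-C2 and N1-N7 drop to single bonds, and the computed bond order of N7-N9 also changes.

On the left stands an imidoyl azide, `C/[C:2]([N:1]=[N+:7]=[N-:9])=[N:8]\c1cc(F)cc(F)c1`. C2 carries the methyl group, is single-bonded to N1 and is double-bonded to N8. N1, N7 and N9 make up the azide chain, with a formal positive charge on N7 and a formal negative charge on N9. N8 carries the aryl group, a phenyl ring with two fluorine atoms, each meta to the point of attachment. As drawn, this aryl group stands on the same side of the N8-C2 double bond as the methyl group, and the azide chain stands on the opposite side.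

N8, C2, N1, N7 and N9 form an open chain of five atoms with N8 and N9 at its ends, so joining those two closes a five-membered ring. On the right stands that ring, `C[c:2]1[n:1][n:7][n:9][n:8]1-c1cc(F)cc(F)c1`, a tetrazole of four nitrogens and one carbon, drawn with no formal charges. Going round it from C2, the atoms run N1, N7, N9, N8 and back to C2. The methyl group stays on C2 and the aryl group stays on N8, so the two substituents are on neighbouring ring atoms. No atom enters or leaves: the step is an isomerisation. What remains is the height of the saddle point between the two structures, and how far that height differs from one calculation to the next.

Each number in a solvent rests on single points at the gas-phase geometries, in electronic energy at B3LYP-D3(BJ)/def2-SVP, and is set against the gas phase; the barrier is counted from the minimum at the reactant end of the path; up to 0.5 kcal/mol counts as about the same. The calculation gives a barrier of 14.8 kcal/mol in the gas phase for this step. In acetonitrile the conductor-like model lowers the barrier by 0.5 kcal/mol and SMD lowers it by 1.3 kcal/mol: the first counts as about the same as in the gas phase. In toluene the conductor-like model lowers the barrier by 0.3 kcal/mol and SMD lowers it by 0.9 kcal/mol: the first counts as about the same as in the gas phase. Between the two solvents in the conductor-like model the barrier differs by 0.2 kcal/mol, which counts as about the same. Charges are IAO charges. The labelled atoms, as drawn, are C2, N1, N7, N8 and N9, the imine carbon, the three azide nitrogens and the imine nitrogen: at them N8-N9 forms, C2-N1 rises to a double bond, N8-C2 and N1-N7 drop to single bonds, and N7-N9 changes in computed bond order. Signs aside, the labelled atoms bear 0.26 e less charge at the transition state than at the reactant end of the path. Take 100 steps computed alike whose labelled atoms bear over 0.10 e less charge, signs aside, at the transition state: acetonitrile in the conductor-like model lowers the barrier in 31 of them, leaves it about the same in 38 and raises it in 31; this step is among the 38 with about the same barrier; in SMD acetonitrile lowers this step's barrier.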